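Question: for the step `C=CC[N+:9](=[CH2:2])[O-:8].C=CC[CH:5]=[CH2:7]>>C=CC[N:9]1[CH2:2][CH2:7][C@H:5](CC=C)[O:8]1`, what barrier do two kinds of calculation give, where does the step stand among its like, and what is to be allowed for on a next step of its kind?

On the nitrone `C=CC[N+:9](=[CH2:2])[O-:8]`, N9 carries an allyl group and a formal positive charge, O8 on N9 carries a formal negative charge, and C2, doubly bonded to N9, is a methylene end with two hydrogens. On the diene `C=CC[CH:5]=[CH2:7]`, the reacting double bond joins C7, a methylene end, to C5, which bears one hydrogen and an allyl group. As drawn, from left to right, this step is a 1,3-dipolar cycloaddition of a nitrone to an alkene.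

Three atoms of the nitrone, C2, N9 and O8, meet two atoms of the diene, C7 and C5. Two bonds form: the new bond C2-C7 joins the two methylene ends, and the new bond O8-C5 joins the oxygen to the carbon bearing the allyl group. C2-N9 drops to a single bond, and C7-C5 drops to a single bond. N9-O8 is drawn as a single bond on both sides of the arrow. The double bonds of the two allyl groups are drawn unchanged. The transition state is endo, and at this saddle point the reacting atoms form a ring of five atoms.

The product `C=CC[C@H:5]1[CH2:7][CH2:2][N:9](CC=C)[O:8]1` holds a new five-membered ring of one nitrogen, one oxygen and three carbons, with no formal charge on N9 or O8. N9 now bears the allyl group, C2 and O8, and C5 bears the other allyl group, one hydrogen, C7 and O8.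

Geometries from B3LYP-D3(BJ)/def2-SVP; on them electronic energies in the gas phase, barriers from the separated molecules. This step's barrier is 14.5 kcal/mol at B3LYP/def2-SVP and 7.1 kcal/mol at B3LYP-D3(BJ)/def2-SVP: it moves by -7.4 kcal/mol. That move has a median of -8.6 kcal/mol in its class (299 steps computed alike) and runs from -10.1 kcal/mol to -7.3 kcal/mol in eight of ten: this step lies inside that span. What to allow for on a next step of this class computed alike: 1.5 kcal/mol around the barrier at B3LYP/def2-SVP with the class's median added, as in eight of ten or more of these steps. For this step too the sum came within the allowance: 5.9 kcal/mol, 1.2 kcal/mol from its barrier at B3LYP-D3(BJ)/def2-SVP; taken as it is, the barrier at B3LYP/def2-SVP misses that at B3LYP-D3(BJ)/def2-SVP by 7.4 kcal/mol; this step is one of the 299 steps counted.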